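`C=[C:7](O)[CH:1](O)[C-:6]=[NH2+:8]`

Which bonds have to be made and broken among C1, C6, C7 and N8 in `C=[C:7](O)[CH:1](O)[C-:6]=[NH2+:8]>>C=[C:7](O)/[C:6]([NH2:8])=[CH:1]/O`? A class here gathers steps in which the same bonds change; in this step a carbon-carbon bond forms, a carbon-carbon bond breaks, a carbon-carbon single bond becomes a double bond and a carbon-nitrogen double bond becomes a single bond; its fellow members are steps that start from one molecule, from a public data set, recomputed here. For the class it counts which bonds change and which of them share an atom, nothing else in the molecule; no member has more than 9 non-hydrogen atoms. The reactant is an open chain of four carbons with one nitrogen at its end. C7 holds a hydroxyl group and a methylene end through a carbon-carbon double bond, and a single bond joins it to C1. C1 bears one hydrogen and a hydroxyl group, and its other carbon neighbour is C6. C6 bears a formal negative charge and no hydrogen. N8 bears two hydrogens and a formal positive charge, and it is double-bonded to C6. C7-C6 forms and C7-C1 breaks, which leaves C7 bonded to C6 in place of C1. C6-N8 drops to a single bond. C6-C1 rises to a double bond. At the saddle point, C1, C6 and C7 form a three-membered ring, and N8 lies outside it. In the product, which has no formal charges, C6 bears C7, an amino group and the new double bond to C1, and C1 bears one hydrogen and a hydroxyl group drawn trans to C7. The two barriers told here count from the minimum at the reactant end of the path; in this class one molecule passes through the saddle point; all at B3LYP-D3(BJ)/def2-SVP in the gas phase, the geometries and harmonic frequencies too. Zero-point energy is what a molecule's vibrations keep at absolute zero; a barrier takes in its change from starting point to saddle point. This step's barrier is 25.8 kcal/mol in electronic energy and 24.1 kcal/mol with zero-point energy: a correction of -1.7 kcal/mol. 114 steps counted for the class: a median correction of -1.7 kcal/mol, four in five between -2.2 kcal/mol and -1.3 kcal/mol; this step's correction lies inside that range. For a further step of the class: its electronic barrier less 1.7 kcal/mol, margin 0.5 kcal/mol: enough in at least four of five counted steps. Here: 24.1 kcal/mol with the median correction, 24.1 kcal/mol by the calculation: 0.0 kcal/mol apart, inside the margin.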